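The bonds to be made and broken are read from the drawing `COC[C@H:5]1[CH:8]=[CH:9][CH2:3][N:2]=[N:7]1>>COC/[CH:5]=[CH:8]\[CH:9]=[CH2:3].[N:2]#[N:7]`. As drawn, from left to right, this step is a retro-Diels-Alder loss of dinitrogen from a 3,6-dihydropyridazine to a diene. The reactant `COC[C@H:5]1[CH:8]=[CH:9][CH2:3][N:2]=[N:7]1` is one six-membered ring with two double bonds, one joining two adjacent nitrogen atoms and one joining two carbon atoms. On the product side stand two separate molecules, the open-chain diene `[CH2:3]=[CH:9]/[CH:8]=[CH:5]\COC` and dinitrogen `[N:2]#[N:7]`. C5-N7 breaks and C3-N2 breaks, and both nitrogen atoms leave the ring as one molecule. N2-N7 rises to a triple bond. C5-C8 rises to a double bond, C9-C3 rises to a double bond, and C8-C9 drops to a single bond. No new bond joins atoms that were unbonded in the reactant. C5 carries the methoxymethyl group and one hydrogen and is a stereocentre in the reactant; in the diene it is an alkene carbon and the stereocentre is gone. C3 is a ring methylene group in the reactant and the methylene end of the diene. Across C5-C8 the methoxymethyl group and C9 stand cis. The class is one in which one molecule becomes two; the geometries, the harmonic frequencies and the energies all come from one level, B3LYP-D3(BJ)/def2-SVP in the gas phase; both reaction energies are taken between the separate, relaxed molecules of the two sides, the reactant side's energy being taken off the product side's; free energies are for ideal gases at 298.15 K, each species at 1 atm. In electronic energy the reaction energy is -30.0 kcal/mol, in free energy -45.4 kcal/mol: this step's correction comes to -15.4 kcal/mol. One molecule ends as two, so vibration has turned into free motion: the entropy term alone comes to -13.2 kcal/mol; zero-point energy and thermal enthalpy make up the other -2.2 kcal/mol of the correction. Whatever the class, over 8,144 computed steps in which one molecule becomes two, the largest with 24 non-hydrogen atoms, around a median of -15.1 kcal/mol, four in five of the corrections lie from -17.1 kcal/mol to -13.3 kcal/mol; for a step whose class is not counted, that gives: electronic reaction energy less 15.1 kcal/mol, margin 2.0 kcal/mol. That margin comes from the steps counted, most of which lose a small molecule, and does not hold for every class: many steps that split a molecule take off about 18 kcal/mol. Set apart as this class, 345 counted steps show a median correction of -14.8 kcal/mol, with -15.4 kcal/mol to -14.1 kcal/mol for four in five; this step lies at the lower end of that range. For a further step of the class: take 14.8 kcal/mol off its electronic reaction energy to obtain the one in free energy; margin 0.7 kcal/mol, as far as that range reaches from the median; such a margin covers the correction alone and says nothing of how accurate either reaction energy is. For this step the count of molecules alone leads to -45.1 kcal/mol, the calculation to -45.4 kcal/mol: a gap of 0.3 kcal/mol, inside the count's margin of 2.0 kcal/mol. Worked with the class's median, -30.0 kcal/mol less 14.8 kcal/mol comes to -44.8 kcal/mol, 0.6 kcal/mol from the computed -45.4 kcal/mol, inside the class's margin of 0.7 kcal/mol; of the two the rule by the count of molecules lands nearer.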